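What has to be known at the outset is the drawing itself: `CO[C:1](=[CH2:4])[O:5][CH2:8][C:3](c1cccnc1)=[CH2:7]>>CO[C:1]([CH2:4][CH2:7][C:3](c1cccnc1)=[CH2:8])=[O:5]`. The forecaster thought the methoxy group on C1 would matter most. The step drawn here, read from left to right, is a Claisen-type [3,3]-sigmatropic rearrangement of an allyl vinyl or allyl aryl ether, sulfide or amine.

Read off the structures, C1 carries the methoxy group, O5 and a double bond to the methylene C4. O5 is joined to the methylene C8, and C8 is joined to C3. C3 bears the pyridine ring and a double bond to the methylene C7. The new bond C4-C7 forms and O5-C8 breaks. C1-O5 rises to a double bond, and so does C8-C3. C4-C1 drops to a single bond, and so does C3-C7. Those bonds run through C4, C1, O5, C8, C3 and C7, so the atoms to watch make up a ring of six.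

What could the methoxy group do to such a ring? The forecaster reasoned that its oxygen lone pair would push electron density into the C4-C1 double bond. The forecaster argued that this push would make C4 a good nucleophilic end. The forecaster reasoned that the same oxygen would stabilise positive character at C1 during the loosening of O5-C8. The pyridine ring on C3 was thought to neither help nor hinder strongly. The forecaster concluded that the barrier would lie under that of a plain allyl vinyl ether. The forecaster pictured O5-C8 stretched at the transition state and C4-C7 still long. A transition state of that kind would stand early on the path.

Each of these claims needs its number, and the path itself comes ahead of them all. Is there a stop on the way from one end to the other? Along the path the bonds change in one stage. What marks the saddle point? The optimised structure has a single imaginary frequency of 522i cm-1. There the six atoms of the ring lie roughly as in the chair form of cyclohexane. Which motion does that mode carry? Of the stretching of the two forming and breaking bonds in the imaginary mode, O5-C8 makes up 70%.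

How far apart are the atoms of the bond that breaks? The path offers O5-C8 measuring 1.44 Å at the reactant end of the path and O5-C8 measuring 1.82 Å at the transition state. The forecast of 2.00 Å for O5-C8 was 0.18 Å too long. The same question goes to the bond that forms, and the path offers C4-C7 measuring 1.54 Å at the product end of the path and C4-C7 measuring 2.40 Å at the transition state. The forecast of 2.30 Å for C4-C7 was 0.10 Å too short, which counts as a hit.

Lengths are one measure; the orders of the bonds and the charges on the atoms are another. A word on these: bond orders are Wiberg bond orders in the IAO basis and charges are IAO charges, at B3LYP-D3(BJ)/def2-SVP. At the oxygen that parts from C8, the path has O5 with a charge of -0.37 e at the reactant end of the path and O5 with a charge of -0.44 e at the transition state. At C8 itself, the path has C8 with a charge of -0.05 e at the reactant end of the path and C8 with a charge of -0.11 e at the transition state.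

What about the bonding at the saddle point? The two bonds that end as the carbonyl and the new terminal alkene are C1-O5 with a bond order of 1.29 and C8-C3 with a bond order of 1.28. The two that end as single bonds are C4-C1 with a bond order of 1.49 and C3-C7 with a bond order of 1.54. The bonds that form and break stand at C4-C7 with a bond order of 0.28 and O5-C8 with a bond order of 0.51. How far has each come? C4-C7 has covered 29% of the way to its product bond order, and O5-C8 has covered 44% of the way to its product bond order. On average the two forming and breaking bonds stand at 36% of their change in bond order. The blind forecast that the transition state would be early holds: the transition state is early.

Only now does energy enter. The level is ωB97M-V/def2-TZVP//B3LYP-D3(BJ)/def2-SVP in the gas phase, the energies are given in free energy (harmonic, 1 M) and a barrier is counted from the reactant at its lowest located minimum, unless something else is named. What separates the two ends of the step? Between them lies a -37.5 kcal/mol reaction energy between the reactant and the product, each at its lowest located minimum, in free energy (harmonic, 1 M) at ωB97M-V/def2-TZVP//B3LYP-D3(BJ)/def2-SVP in the gas phase. What remains is the height of the climb. The calculation gives a barrier that comes to 21.9 kcal/mol above the reactant at its lowest located minimum, in free energy (harmonic, 1 M) at ωB97M-V/def2-TZVP//B3LYP-D3(BJ)/def2-SVP in the gas phase. The blind forecast of 24.0 kcal/mol for the barrier in free energy (harmonic, 1 M) above the reactant at its lowest located minimum at ωB97M-V/def2-TZVP//B3LYP-D3(BJ)/def2-SVP in the gas phase was 2.1 kcal/mol too high.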